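`C(CNC(c1noc(c1[N+]([O-])=O)C)=O)[N:3](C(c1ccccc1)c1ccccc1)CCC[CH2:5][Br:2]`

N3-C5 and C5-Br2 are the two bonds at stake in `C(CNC(c1noc(c1[N+]([O-])=O)C)=O)[N:3](C(c1ccccc1)c1ccccc1)CCC[CH2:5][Br:2]>>c1ccccc1C([N+:3]1([CH2:5]CCC1)CCNC(=O)c1c(c(C)on1)[N+](=O)[O-])c1ccccc1.[Br-:2]`: N3-C5 forms and C5-Br2 breaks. In kind, the step is a displacement of bromide by an amine of the same chain, which closes a ring. In the reactant, N3 is a neutral tertiary amine nitrogen with three carbon substituents: the central carbon of the diphenylmethyl group, a two-carbon link to the amide nitrogen, and a four-carbon chain. The terminal methylene of that chain is C5, which carries Br2. The ring with the methyl and nitro groups stands beyond the amide group, and none of its atoms is attached to N3 or C5. The drawn product contains a five-membered ring of one nitrogen and four carbons, with a formal positive charge on that nitrogen, and bromide appears as a separate anion. How long are the two reacting bonds at the saddle point, and how much bonding does each show there? For comparison, the calculation yields a C5-Br2 separation of 1.96 Å at the start of the path and an N3-C5 distance of 1.54 Å at the product end of the path. The saddle point shows lengths of 2.06 Å for N3-C5 and 2.58 Å for C5-Br2 at the transition state. Here, bond orders are Wiberg values, taken from GFN2-xTB. The same structure has a bond order of 0.36 for N3-C5 at the transition state and a bond order of 0.49 for C5-Br2. How high does this structure lie in energy? The energies and coordinates were computed with a neural network potential, OrbMol v2. For the energies, the scale is gas-phase electronic energy, from the minimum on the reactant side, if nothing else is said. This step has a barrier of 25.4 kcal/mol. Where do the two sides of the step stand against each other? The step as drawn comes with a reaction energy that comes to 10.3 kcal/mol between the path's two minima, the products staying together as an ion pair. The path was traced from a single starting conformer. The potential was built to copy ωB97M-V with def2-TZVPD. The uphill reaction energy belongs to the gas phase. A polar solvent stabilises the ammonium and bromide ions, and there such a ring closure runs downhill.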